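How high is the barrier of the step `[CH:7]#[N+:5][CH2-:1].C/[CH:4]=[CH:3]/OC(F)(F)F>>C[C@@H:4]1[CH:7]=[N:5][CH2:1][C@H:3]1OC(F)(F)F`, and what does its transition state look like?

On seeing the structures the forecaster pictured a bent dipole with a nucleophilic methylene end at C1 and a carbene-like, more electrophilic carbon at C7, a polarity that is probably mistaken, since the nucleophilic end of a bent nitrile ylide is usually the carbene-like carbon. As drawn, from left to right, this step is a 1,3-dipolar cycloaddition of a nitrile ylide to an alkene. Partner A is `[CH:7]#[N+:5][CH2-:1]`, which bears C1, N5 and C7, and partner B is `C/[CH:4]=[CH:3]/OC(F)(F)F`, which bears C3 and C4.

Partner A is a chain of three heavy atoms, with C7 triple-bonded to N5, a positive charge on N5 and a negative charge on C1. Partner B has a double bond between C4 and C3, with the methyl group on C4 and the trifluoromethoxy group on C3. Two bonds form, C7-C4 and C1-C3, and they close a five-membered ring of C1, N5, C7, C4 and C3. C4-C3 drops to a single bond, and the ring keeps one double bond, between C7 and N5.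

The forecaster judged the small, unsubstituted dipole to be strongly electron-rich, and it reasoned that its occupied orbital would donate into the alkene. The forecaster thought the oxygen lone pair would still push some density toward C4. It reasoned that the three fluorines would drain the oxygen so heavily that the group would act mostly as an inductive withdrawer, which would leave C3 the more electron-poor end of the alkene. C1, which the forecaster took for the nucleophilic end, should therefore reach for C3, and that bond should be the more advanced of the two. The forecaster expected C7-C4 to lag behind and stay noticeably longer. The forecaster reasoned that so reactive a dipole and so exothermic a ring closure should give a low barrier above the complex of the two partners. The transition state should then come early along the path, with both forming bonds still long.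

Now to the calculation. The saddle point between the two ends of the path carries a single imaginary frequency of 452i cm-1. Along the path the bonds change in one stage.

The optimised structure has C7-C4 measuring 2.35 Å at the transition state. The forecast of 2.50 Å for C7-C4 was 0.15 Å too long, which counts as a hit. The other new bond stands with C1-C3 measuring 2.45 Å. The forecast of 2.25 Å for C1-C3 was 0.20 Å too short. C1-C3 at the transition state, 2.45 Å, is longer than C7-C4, 2.35 Å. The forecast that C7-C4 would stay the longer of the two does not hold. For comparison, the finished ring has C7-C4 measuring 1.52 Å at the product end of the path and C1-C3 measuring 1.55 Å.

On how far the bonds have come, the bond orders are of Wiberg's kind, in the IAO basis and the charges are IAO charges, at B3LYP-D3(BJ)/def2-SVP. The bond order of C7-C4 at the transition state, 0.27, and that of C1-C3, 0.25, are about the same. Of the bonds already present in the two partners, the computed structure has C4-C3 with a bond order of 1.61 at the transition state and N5-C1 with a bond order of 1.44. C7-C4 and C1-C3 are about equally far along at the transition state, and the two forming bonds have made 26% of their change in bond order on average at the transition state. As for the look of the saddle point, the blind forecast that the transition state would be early holds: the transition state is early.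

What remains is the energy of the step. The level is ωB97M-V/def2-TZVP//B3LYP-D3(BJ)/def2-SVP in the gas phase, the energies are given in electronic energy and a barrier is counted from the complex of the two partners, unless something else is named. The step as a whole comes with a reaction energy of -70.3 kcal/mol at ωB97M-V/def2-TZVP//B3LYP-D3(BJ)/def2-SVP in the gas phase, in electronic energy, between the minima at the two ends of the path. Deforming each molecule into its saddle-point shape comes at a price. The electronic distortion energy of partner B at B3LYP-D3(BJ)/def2-SVP in the gas phase, 8.0 kcal/mol, is smaller than that of partner A, 12.9 kcal/mol. Against that price stands an electronic interaction energy of -14.0 kcal/mol between the two distorted partners at the transition state at B3LYP-D3(BJ)/def2-SVP in the gas phase. A first figure for the climb is a barrier of 6.8 kcal/mol at B3LYP-D3(BJ)/def2-SVP in the gas phase, in electronic energy, above the separated molecules. The figure for the step itself is a barrier of 13.4 kcal/mol at ωB97M-V/def2-TZVP//B3LYP-D3(BJ)/def2-SVP in the gas phase, in electronic energy, above the complex of the two partners. The blind forecast of 10.0 kcal/mol for the barrier in electronic energy above the complex of the two partners at ωB97M-V/def2-TZVP//B3LYP-D3(BJ)/def2-SVP in the gas phase was 3.4 kcal/mol too low.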